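`COc1ccccc1[S@@+:8]([CH2-:1])[CH2:2][CH3:6]>>COc1ccccc1[S:8][CH3:1].[CH2:2]=[CH2:6]`

`Clc1cccc[c:7]1[S@@+:8]([CH2-:1])[CH2:2][CH3:6]>>Clc1cccc[c:7]1[S:8][CH3:1].[CH2:2]=[CH2:6]`

The two reactions drawn here belong to one class: read from left to right, each is an alpha',beta elimination of a free sulfonium ylide over five centres, the ylide carbon taking the beta hydrogen, giving an alkene and a sulfide.

Same in both, the 2-methoxyphenyl member (top scheme) and the 2-chlorophenyl member (bottom scheme): sulfur S8 is a sulfonium centre with a formal positive charge, and it carries three carbon groups. One is the ylide methylene C1, which has the formal negative charge. One is an ethyl group, bound to S8 through C2, with H6 among the hydrogens on its methyl carbon C6. The third is a benzene ring. The bond changes are also shared: H6-C1 forms, H6-C6 breaks, C2-S8 breaks, and C6-C2 rises to a double bond, all in the same step as drawn. The one changed group is a ring substituent: a methoxy group in the 2-methoxyphenyl member, a chlorine atom in the 2-chlorophenyl member. Each stands on the ring carbon ortho to the carbon bearing S8, labelled C7 in the 2-chlorophenyl member. The changed group is therefore further off, on a ring carbon two bonds from S8. The products are ethene, from C2 and C6, and a sulfide in which S8 bears the ring and a methyl group, C1 with the former H6 on it: 2-methoxyphenyl methyl sulfide and 2-chlorophenyl methyl sulfide.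

For either member a barrier is the height above the reactant at its lowest located minimum; the kind of energy and the medium stay the same throughout: electronic energy, in the gas phase; the geometries come from B3LYP-D3(BJ)/def2-SVP for both levels; two barriers that lie 1.0 kcal/mol or less apart count as too close to call.

At B3LYP/def2-SVP the calculation gives 12.3 kcal/mol for the 2-methoxyphenyl member and 13.5 kcal/mol for the 2-chlorophenyl member; the 2-methoxyphenyl member's is the lower by 1.2 kcal/mol.

At B3LYP-D3(BJ)/def2-SVP one finds a barrier of 12.5 kcal/mol for the 2-methoxyphenyl member and of 12.9 kcal/mol for the 2-chlorophenyl member; the gap, 0.4 kcal/mol, is too close to call.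

With the change of level the 2-methoxyphenyl member's barrier moves by +0.2 kcal/mol and the 2-chlorophenyl member's by -0.6 kcal/mol; the 2-chlorophenyl member's barrier less the 2-methoxyphenyl member's makes a gap of +1.2 kcal/mol before the change and of +0.4 kcal/mol after, a move of 0.8 kcal/mol.

With 51 pairs of 49 reactions of this class counted, the median size of a barrier's move is 0.2 kcal/mol, that of a gap's move 0.4 kcal/mol; 0.8 kcal/mol or less is the move of eight gaps in ten; of the 26 pairs with a called gap at B3LYP/def2-SVP the order is the same at B3LYP-D3(BJ)/def2-SVP for 14, the other way round for none and too close to call for 12; the class's count takes in this pair too.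

When a further pair of the class is taken up, take the gap at B3LYP/def2-SVP as the estimate of the gap at B3LYP-D3(BJ)/def2-SVP, usually to within 0.8 kcal/mol; the barriers themselves move no further in this class: 0.2 kcal/mol in the median against 0.4 kcal/mol; these numbers are on the change of level alone, not on how true either level is.

This pair's own move of the gap, 0.8 kcal/mol, lies within the 0.8 kcal/mol that covers eight cases of ten; and the order that is called at B3LYP/def2-SVP cannot be called at B3LYP-D3(BJ)/def2-SVP.

How often such an estimate holds was counted on some computed cases of the class; for further cases it may hold less often.

On the same geometries the more reliable ωB97M-V/def2-TZVP gives barriers of 21.5 kcal/mol for the 2-methoxyphenyl member and 21.6 kcal/mol for the 2-chlorophenyl member.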